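Let us start with what the board shows. Here is `CC[C:2]#[N+:6][CH2-:7]`, with an ethyl group on C2, N6 next to it, and a methylene end at C7. Beside it we draw `O=[N+]([O-])c1ccc([C:4]#[CH:8])cc1`, where C4 carries the nitrophenyl ring and C8 carries its one hydrogen. Each molecule offers two ends to the other: C2 and C7 on one side, C4 and C8 on the other.

We can join these ends in two ways. One is the substituted carbon at substituted carbon path, drawn as `CC[C:2]#[N+:6][CH2-:7].O=[N+]([O-])c1ccc([C:4]#[CH:8])cc1>>CC[C:2]1=[N:6][CH2:7][CH:8]=[C:4]1c1ccc([N+](=O)[O-])cc1`. There C2-C4 forms and C7-C8 forms. The product `CCC1=NCC=C1c1ccc([N+](=O)[O-])cc1` has a ring of five atoms, and in it the ethyl group and the nitrophenyl ring stand on neighbouring carbons. The other is the substituted carbon at unsubstituted carbon path, drawn as `CC[C:2]#[N+:6][CH2-:7].O=[N+]([O-])c1ccc([C:4]#[CH:8])cc1>>CC[C:2]1=[N:6][CH2:7][C:4](c2ccc([N+](=O)[O-])cc2)=[CH:8]1`. There C2-C8 forms and C7-C4 forms. The product `CCC1=NCC(c2ccc([N+](=O)[O-])cc2)=C1` also has a ring of five atoms, and we now count one ring carbon between the carbon with the ethyl group and the carbon with the nitrophenyl ring.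

Which pairing should we reach for, looking at the drawings alone? The forecaster reasoned that the occupied frontier orbital of the molecule with the methylene end would sit mainly on C7, which is probably mistaken, since in a simple nitrile ylide this orbital is usually about as large or larger on the nitrile carbon, C2. It reasoned that the nitrophenyl ring would pull density from C4 and that the large lobe of the empty orbital would lie on C8. The forecaster argued that the best overlap should come from uniting C7 with C8, and that this pairing would force C2 onto C4. The other pairing would put C7 onto C4, and on that reasoning it should get less stabilization from charge transfer. The forecaster expected that the substituted carbon at substituted carbon path would have the lower barrier.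

Unless something else is named, an energy here is an electronic energy at ωB97M-V/def2-TZVP on geometries from B3LYP-D3(BJ)/def2-SVP in the gas phase and a barrier is counted from the separated molecules. On the two barriers, the blind forecast that the substituted carbon at substituted carbon path would have the lower barrier does not hold: the barrier in electronic energy above the separated molecules at ωB97M-V/def2-TZVP//B3LYP-D3(BJ)/def2-SVP in the gas phase on the substituted carbon at substituted carbon path, 4.8 kcal/mol, and that on the substituted carbon at unsubstituted carbon path, 5.5 kcal/mol, are about the same.

Let us now walk up to each saddle point and see what has happened there. Charges are IAO charges and bond orders are Wiberg bond orders in the IAO basis, at B3LYP-D3(BJ)/def2-SVP. For the position of the saddle points along the way, the transition state is early in both paths. We take the new bonds one pairing at a time. C2-C4 has covered 12% of the way to its product bond order at the transition state of the substituted carbon at substituted carbon path, and C7-C8 has covered 22% of the way to its product bond order. Turning to the other pairing, C2-C8 has covered 21% of the way to its product bond order at the transition state of the substituted carbon at unsubstituted carbon path, and C7-C4 has covered 10% of the way to its product bond order.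

With both saddle points in view, we return to their energies. The barrier in electronic energy above the separated molecules at ωB97M-V/def2-TZVP//B3LYP-D3(BJ)/def2-SVP in the gas phase of the substituted carbon at unsubstituted carbon path and that of the substituted carbon at substituted carbon path lie 0.7 kcal/mol apart, which counts as about the same. For the choice between the two, the substituted carbon at substituted carbon path and the substituted carbon at unsubstituted carbon path lie too close to name a winner.

What do the atoms look like at these two structures? We begin with the carbon that bears the ethyl group: the charge on C2 at the transition state of the substituted carbon at substituted carbon path, 0.08 e, and that at the transition state of the substituted carbon at unsubstituted carbon path, 0.06 e, are about the same. At the methylene end, the charge on C7 at the transition state of the substituted carbon at unsubstituted carbon path, -0.24 e, is more positive than that at the transition state of the substituted carbon at substituted carbon path, -0.27 e. The carbons of the triple bond come next. The calculation has C4 with a charge of -0.06 e at the transition state of the substituted carbon at substituted carbon path beside C8 with a charge of -0.22 e. Across the fork we find C4 with a charge of -0.07 e at the transition state of the substituted carbon at unsubstituted carbon path beside C8 with a charge of -0.20 e.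

Now we go on to the two drawn products. The reaction energy in electronic energy between the separate, relaxed molecules of the two sides at ωB97M-V/def2-TZVP//B3LYP-D3(BJ)/def2-SVP in the gas phase on the substituted carbon at unsubstituted carbon path, -97.9 kcal/mol, is lower than that on the substituted carbon at substituted carbon path, -96.5 kcal/mol.

One last look goes to the barriers, this time from the geometry calculation itself. The barrier in electronic energy above the separated molecules at B3LYP-D3(BJ)/def2-SVP in the gas phase on the substituted carbon at substituted carbon path, 0.9 kcal/mol, and that on the substituted carbon at unsubstituted carbon path, 0.8 kcal/mol, are about the same.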